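The question is how high the barriers are on the four paths by which `CC=O` adds to `CCC1=CC=CC1`, and what goes with them.

In the diene `CC[C:2]1=[CH:3][CH:7]=[CH:6]C1` the ethyl group sits on C2, one terminus of the diene unit. The other terminus, C6, carries a hydrogen and is tied back to C2 through the ring methylene. In `C[CH:5]=[O:4]` the carbon C5 carries a methyl group and a hydrogen, and O4 is double-bonded to C5 and carries nothing else.

The two ends of the carbonyl can meet the two ends of the diene in two ways. On the meta paths C6-C5 forms and C2-O4 forms, as in `CC[C:2]1=[CH:3][CH:7]=[CH:6]C1.C[CH:5]=[O:4]>>CC[C@:2]12C[C@H:6]([CH:7]=[CH:3]1)[C@H:5](C)[O:4]2`. On the ortho paths C2-C5 forms and C6-O4 forms, as in `CC[C:2]1=[CH:3][CH:7]=[CH:6]C1.C[CH:5]=[O:4]>>CC[C@@:2]12C[C@@H:6]([CH:7]=[CH:3]1)[O:4][C@H:5]2C`. On every path C5-O4 drops to a single bond and C3-C7 rises to a double bond, while C2-C3 and C6-C7 drop to single bonds. At the transition state the reacting atoms form a ring of six atoms on all four paths. Each way of joining comes in an endo and an exo form, with the same bonds changing: the endo meta product is `CC[C@@]12C=C[C@@H](C1)[C@H](C)O2`, the exo meta product `CC[C@@]12C=C[C@@H](C1)[C@@H](C)O2`, the endo ortho product `CC[C@]12C=C[C@H](C1)O[C@H]2C` and the exo ortho product `CC[C@]12C=C[C@H](C1)O[C@@H]2C`.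

The forecaster reasoned that the ethyl group on C2 would act as a weak donor and push the largest frontier-orbital amplitude onto C6. It reasoned that C5 would carry the larger amplitude of the empty orbital of the carbonyl. Matching these two large lobes would mean joining C6 to C5 and closing the ring with O4 onto C2, the meta arrangement. The forecaster thought that the ortho paths would pair the weaker lobes (a mistake, since they pair each large lobe with a weaker one) and would place a quaternary carbon next to a methyl-bearing carbon. The forecaster judged that both points would make ortho the poorer regiochemistry. The forecaster argued that the methyl on C5 would gain nothing from an endo position, so that exo would lie below endo in both families. The forecaster expected that the barriers would rise in the order exo meta, endo meta, exo ortho, endo ortho.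

What follows is electronic energy at ωB97M-V/def2-TZVP on geometries from B3LYP-D3(BJ)/def2-SVP in the gas phase wherever nothing else is named, with each barrier counted from the separated molecules. Concerning the four paths side by side, the blind forecast that the barriers would rise in the order the exo meta path, the endo meta path, the exo ortho path and the endo ortho path does not hold: in rising order of the barrier in electronic energy above the separated molecules at ωB97M-V/def2-TZVP//B3LYP-D3(BJ)/def2-SVP in the gas phase: the endo meta path, 18.5 kcal/mol; the exo meta path, 19.8 kcal/mol; the endo ortho path, 21.3 kcal/mol; the exo ortho path, 23.6 kcal/mol.

Endo against exo on the meta side comes next: the endo meta path is favoured over the exo meta path, of the paths computed. The barrier in electronic energy above the separated molecules at ωB97M-V/def2-TZVP//B3LYP-D3(BJ)/def2-SVP in the gas phase of the exo meta path lies 1.3 kcal/mol above that of the endo meta path. Between the two ways of joining, with endo on both sides, the barrier in electronic energy above the separated molecules at ωB97M-V/def2-TZVP//B3LYP-D3(BJ)/def2-SVP in the gas phase of the endo ortho path lies 2.8 kcal/mol above that of the endo meta path. Where the way of joining and the endo or exo form both differ, the barrier in electronic energy above the separated molecules at ωB97M-V/def2-TZVP//B3LYP-D3(BJ)/def2-SVP in the gas phase of the endo meta path lies 5.1 kcal/mol below that of the exo ortho path.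

What do the transition states look like? The transition state is central in all four paths. By bond order is meant the Wiberg bond order in the IAO basis, at B3LYP-D3(BJ)/def2-SVP.

The endo form of the meta pair has 1.97 Å for C6-C5 and 2.08 Å for C2-O4 at the transition state of the endo meta path. C6-C5 stands at 54% of its change in bond order, and C2-O4 stands at 35% of its change in bond order. At the transition state of the endo meta path, C2-O4 is less advanced than C6-C5.

Its exo counterpart has 1.97 Å for C6-C5 and 2.10 Å for C2-O4 at the transition state of the exo meta path. C6-C5 stands at 54% of its change in bond order, and C2-O4 stands at 34% of its change in bond order. At the transition state of the exo meta path, C2-O4 is less advanced than C6-C5.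

On the ortho side the new bonds are C2-C5 and C6-O4. The endo form has 2.00 Å for C2-C5 and 2.01 Å for C6-O4 at the transition state of the endo ortho path. C2-C5 stands at 52% of its change in bond order, and C6-O4 stands at 41% of its change in bond order. The exo form has 2.03 Å for C2-C5 and 2.00 Å for C6-O4 at the transition state of the exo ortho path. C2-C5 stands at 52% of its change in bond order, and C6-O4 stands at 41% of its change in bond order.

There remain the products, set against the separated molecules. In rising order of the reaction energy in electronic energy between the separate, relaxed molecules of the two sides at ωB97M-V/def2-TZVP//B3LYP-D3(BJ)/def2-SVP in the gas phase: the endo meta path, -13.2 kcal/mol, and the exo meta path, -13.1 kcal/mol, about the same; the endo ortho path, -10.9 kcal/mol, and the exo ortho path, -10.4 kcal/mol, about the same.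

Does the reaction energy go along with the barrier here?

Among the four paths, in every pair that differs in both, the lower barrier in electronic energy above the separated molecules at ωB97M-V/def2-TZVP//B3LYP-D3(BJ)/def2-SVP in the gas phase goes with the lower reaction energy between the separate, relaxed molecules of the two sides; in two further pairs the barrier differs though the reaction energy does not.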